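`Clc1ccc([C:9]2(c3ccc(Cl)cc3)[N:8]=[N:3][CH2:2][S:4]2)cc1`

C2-N3 and N8-C9 are the bonds at issue in `Clc1ccc([C:9]2(c3ccc(Cl)cc3)[N:8]=[N:3][CH2:2][S:4]2)cc1>>Clc1ccc([C-:9](c2ccc(Cl)cc2)[S+:4]=[CH2:2])cc1.[N:8]#[N:3]`. The step drawn here, read from left to right, is a loss of dinitrogen from a 2,5-dihydro-1,3,4-thiadiazole to a reactive thiocarbonyl ylide, which goes on to a thiirane in the Barton-Kellogg olefination.

What stands on the left? One neutral molecule, built on a five-membered ring of one sulfur, two nitrogens and two carbons. N3 and N8 are the ring nitrogens, joined by a double bond. C9 is the ring carbon attached to N8, and C2, a methylene carbon, is the ring carbon attached to N3. S4 is the ring sulfur between these two carbons.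

What stands on the right? Two molecules, and the five-membered ring of the left side is gone. One is dinitrogen, made of N3 and N8. The other is the open-chain ylide, drawn with a formal positive charge on S4 and a formal negative charge on C9.

Which bonds are gone, and which are new? C2-N3 and N8-C9 are both gone, and each of them joined a ring carbon to a ring nitrogen. No new bond joins two atoms that were unconnected on the left. Two connections that survive are drawn differently on the right. C2-S4 rises to a double bond. N3-N8 is double on the left and triple on the right.

What sits at the reacting atoms? C9 bears two para-chlorophenyl groups and no hydrogen, and each chlorine stands para to the aryl carbon attached to C9. C2 bears two hydrogens. N3 and N8 bear no substituent.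

The class is one in which one molecule becomes two; a single level serves throughout, B3LYP-D3(BJ)/def2-SVP in the gas phase, for geometries and harmonic frequencies too; each reaction energy is the difference between the separate, relaxed molecules of the two sides: what the product side has, less what the reactant side has; 298.15 K, every species an ideal gas at 1 atm. The correction of this step is -14.8 kcal/mol: its reaction energy is 2.9 kcal/mol in electronic energy and -11.9 kcal/mol in free energy. -11.9 kcal/mol is the entropy term by itself: splitting one molecule into two trades vibration for translation and rotation; the remaining -2.9 kcal/mol of the correction comes from zero-point energy and thermal enthalpy. For the 8,144 computed steps of whatever class in which one molecule becomes two, the largest with 24 non-hydrogen atoms, -15.1 kcal/mol is the median correction, and from -17.1 kcal/mol to -13.3 kcal/mol lie four in five; for a step whose class is not counted, that gives: electronic reaction energy less 15.1 kcal/mol, margin 2.0 kcal/mol. That margin comes from the steps counted, most of which lose a small molecule, and does not hold for every class: many steps that split a molecule take off about 18 kcal/mol. Narrowed to this class (31 counted steps) the median correction is -15.2 kcal/mol and four in five fall between -16.4 kcal/mol and -14.6 kcal/mol; the step told here stands inside that range. The class's rule gives a further step's reaction energy in free energy as its electronic reaction energy less 15.2 kcal/mol, give or take 1.2 kcal/mol, that range's farthest reach from its median; a margin here is on the correction alone, not on the reaction energy's own accuracy. On this step the coarser rule gives -12.2 kcal/mol against -11.9 kcal/mol computed: 0.3 kcal/mol apart, inside the coarser rule's margin of 2.0 kcal/mol. Worked with the class's median, 2.9 kcal/mol less 15.2 kcal/mol comes to -12.3 kcal/mol, 0.4 kcal/mol from the computed -11.9 kcal/mol, inside the class's margin of 1.2 kcal/mol; the nearer estimate is the coarser one. This step's electronic reaction energy is better taken from ωB97M-V/def2-TZVP, which on the same geometries gives +0.4 kcal/mol.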